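Look first at which groups sit where in `Fc1ccc([N:9]=[N+:3]=[N-:2])cc1.C[C:7]#[C:8]C(F)F>>C[c:7]1[n:2][n:3][n:9](-c2ccc(F)cc2)[c:8]1C(F)F`. On the azide, N9 carries the fluorophenyl ring, N3 stands in the middle of the chain, and N2 is the bare end. On the alkyne, C7 carries a methyl group and C8 carries a difluoromethyl group. Two bonds must form, N9-C8 and N2-C7. The product holds a five-membered ring of three nitrogens and two carbons. The methyl and difluoromethyl groups end up on neighbouring ring carbons, and the fluorophenyl ring stays on N9.

As drawn, from left to right, this step is a 1,3-dipolar cycloaddition of an azide to an alkyne.

Reading the structures alone, a chemist would ask what it costs to bring the partners into position and what the ring pays back. The forecaster reasoned that the barrier would be set by the distortion needed to bend both partners toward the cyclic shape. It judged that an internal alkyne would be a poor partner for the azide. The difluoromethyl group should pull on the triple bond and help the attack of N2. The methyl group might also help a little as a mild donor. The forecaster thought that the aryl group on N9 would take back part of that help. It expected the count from the complex to add to the barrier. It also expected an exothermic step, since two strong new bonds and an aromatic ring would take the place of one pi bond of the alkyne and the inner pi system of the azide.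

Now for the numbers: unless something else is named, an energy here is an electronic energy at ωB97M-V/def2-TZVP on geometries from B3LYP-D3(BJ)/def2-SVP in the gas phase and a barrier is counted from the complex of the two partners. The calculation gives a barrier that comes to 24.4 kcal/mol above the complex of the two partners, in electronic energy at ωB97M-V/def2-TZVP//B3LYP-D3(BJ)/def2-SVP in the gas phase. The blind forecast of 27.0 kcal/mol for the barrier in electronic energy above the complex of the two partners at ωB97M-V/def2-TZVP//B3LYP-D3(BJ)/def2-SVP in the gas phase lies 2.6 kcal/mol over the calculated value.

Zero-point energy is the next correction, with a barrier that comes to 24.4 kcal/mol above the complex of the two partners, in electronic energy with zero-point energy at ωB97M-V/def2-TZVP//B3LYP-D3(BJ)/def2-SVP in the gas phase. Enthalpy brings a barrier that comes to 23.4 kcal/mol above the complex of the two partners, in enthalpy at ωB97M-V/def2-TZVP//B3LYP-D3(BJ)/def2-SVP in the gas phase. Free energy then yields a barrier that comes to 26.5 kcal/mol above the complex of the two partners, in free energy (harmonic, 1 atm) at ωB97M-V/def2-TZVP//B3LYP-D3(BJ)/def2-SVP in the gas phase. A different treatment of the soft vibrations leaves a barrier that comes to 25.7 kcal/mol above the complex of the two partners, in free energy (low modes after Grimme, 1 atm) at ωB97M-V/def2-TZVP//B3LYP-D3(BJ)/def2-SVP in the gas phase.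

The standard state of a free energy for dissolved species is the fixed reference concentration at which every species is counted. On that footing the saddle point stands at a barrier that comes to 26.5 kcal/mol above the complex of the two partners, in free energy (harmonic, 1 M) at ωB97M-V/def2-TZVP//B3LYP-D3(BJ)/def2-SVP in the gas phase. The counterpart with the soft vibrations treated separately is a barrier that comes to 25.7 kcal/mol above the complex of the two partners, in free energy (low modes after Grimme, 1 M) at ωB97M-V/def2-TZVP//B3LYP-D3(BJ)/def2-SVP in the gas phase.

The path ends with a reaction energy that comes to -61.8 kcal/mol between the minima at the two ends of the path, in electronic energy at B3LYP-D3(BJ)/def2-SVP in the gas phase. The step also shows a reaction energy that comes to -64.6 kcal/mol between the minima at the two ends of the path, in electronic energy at ωB97M-V/def2-TZVP//B3LYP-D3(BJ)/def2-SVP in the gas phase. The blind forecast of -60.0 kcal/mol for the reaction energy in electronic energy between the minima at the two ends of the path at ωB97M-V/def2-TZVP//B3LYP-D3(BJ)/def2-SVP in the gas phase lies 4.6 kcal/mol over the calculated value.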